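Look at the step on the board, the same drawing a forecaster was handed with no numbers at all: `C[C:5]#[N+:3][N-:1]c1ccccc1.CS[C:9]#[C:2]C>>CS[c:9]1[n:1](-c2ccccc2)[n:3][c:5](C)[c:2]1C`. The forecaster thought of the methylthio group on C9 right away. It reasoned that this group should push electron density to the remote carbon C2. It also reasoned that C9 would become the carbon open to attack by the nitrogen end.

As drawn, from left to right, this step is a 1,3-dipolar cycloaddition of a nitrile imine to an alkyne.

Partner A is `C[C:5]#[N+:3][N-:1]c1ccccc1`, which bears N1, N3 and C5, and partner B is `C[C:2]#[C:9]SC`, which bears C2 and C9.

Now read the drawing with me. C5 bears a methyl group, N1 bears the phenyl ring, and N3 sits between them. C2 bears the second methyl group. Two bonds form, C5-C2 and N1-C9.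

What would you guess about those two bonds? The forecaster expected C5-C2 to lead, because it judged C5 the more reactive end of the dipole and C2 the electron-rich alkyne carbon. N1-C9 was expected to lag. The forecaster thought that a nitrogen-carbon bond to a carbon bearing sulfur should form reluctantly. It inferred a distance for each bond, with the carbon-carbon contact the shorter of the two.

And how high should the barrier be? The forecaster judged the dipole reactive and the alkyne moderately activated, and it inferred a figure for the free-energy climb from the complex of the two partners.

What should the transition state look like? The forecaster pictured long forming bonds and a strongly exergonic closure to the product ring. From these it concluded that the transition state should be early.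

Now open the calculation. It locates a saddle point with a single imaginary frequency of 344i cm-1. Take the carbon-carbon contact to begin with: the optimised structure has a C5-C2 distance of 2.26 Å at the transition state. The forecast of 2.20 Å for C5-C2 was 0.06 Å too short, which counts as a hit. Turn to the nitrogen-carbon contact, and you read an N1-C9 distance of 2.57 Å. The forecast of 2.60 Å for N1-C9 was 0.03 Å too long, which counts as a hit.

How far have these bonds come? You need a definition here. The bond orders are of Wiberg's kind, in the IAO basis and the charges are IAO charges, at B3LYP-D3(BJ)/def2-SVP. The two contacts carry a C5-C2 bond order of 0.24 at the transition state and an N1-C9 bond order of 0.14. The two forming bonds have made 15% of their change in bond order on average. The blind forecast that the transition state would be early holds: the transition state is early. Is there a stop on the way? Along the path the bonds change in one stage.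

Let us move on to energies, and you should note the convention. Barriers are counted from the complex of the two partners; unless something else is named they are given in free energy (harmonic, 1 atm), in the gas phase, at ωB97M-V/def2-TZVP//B3LYP-D3(BJ)/def2-SVP. What does it cost to bend each molecule into its saddle-point shape? The electronic distortion energy of partner A at B3LYP-D3(BJ)/def2-SVP in the gas phase, 9.0 kcal/mol, is larger than that of partner B, 7.6 kcal/mol. Against that cost stands an electronic interaction energy of -12.2 kcal/mol between the two distorted partners at the transition state at B3LYP-D3(BJ)/def2-SVP in the gas phase.

Which pair of frontier orbitals lies nearer? The gap from the HOMO of partner B to the LUMO of partner A at B3LYP-D3(BJ)/def2-SVP, 4.8 eV, is smaller than the gap from the HOMO of partner A to the LUMO of partner B at B3LYP-D3(BJ)/def2-SVP, 5.6 eV.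

What about the step as a whole? For the full path the calculation has a reaction energy of -91.0 kcal/mol in free energy (harmonic, 1 atm) between the minima at the two ends of the path at ωB97M-V/def2-TZVP//B3LYP-D3(BJ)/def2-SVP in the gas phase.

That leaves the climb itself, so compare the methods as you read. The barrier in free energy (harmonic, 1 atm) above the complex of the two partners in the gas phase, always with the saddle point and the minima on both sides as optimised at B3LYP-D3(BJ)/def2-SVP, comes to 13.4 kcal/mol at B3LYP-D3(BJ)/def2-SVP, 16.7 kcal/mol at M06-2X/6-311+G(d,p), 15.1 kcal/mol at M06-2X/6-31G(d), 17.4 kcal/mol at M06-2X/def2-TZVP and 16.0 kcal/mol at ωB97M-V/def2-TZVP. The blind forecast of 17.0 kcal/mol for the barrier in free energy (harmonic, 1 atm) above the complex of the two partners at ωB97M-V/def2-TZVP//B3LYP-D3(BJ)/def2-SVP in the gas phase was 1.0 kcal/mol too high, which counts as a hit.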